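`C[Si](C)(C)C[C@@H:4]1[CH2:1][CH:5]=[N:2]1`

A trimethylsilylmethyl group sits on C4, the saturated ring carbon bonded to N2, and one hydrogen completes the substitution there, so C4 is a stereocentre. The silicon atom of this group stands one methylene away from C4 and carries three methyl groups. The other ring atoms bear only hydrogen: C1 is a methylene carbon between C4 and C5, and C5 carries one hydrogen and is joined to N2 by the ring's double bond. N2 has no substituent. The reactant, `C[Si](C)(C)C[C@@H:4]1[CH2:1][CH:5]=[N:2]1`, is a four-membered ring of three carbons and one nitrogen with a single side chain, and its one double bond joins carbon to nitrogen. The reaction is a single step that opens this ring. C1-C4 breaks, and the former ring atoms become a chain in the order C4, N2, C5, C1. In the same step N2-C4 rises to a double bond, C5-N2 drops to a single bond, and C1-C5 rises to a double bond. The product, `[CH2:1]=[CH:5]/[N:2]=[CH:4]/C[Si](C)(C)C`, has no ring and holds two double bonds, one on each side of N2. The trimethylsilylmethyl group stays on C4, which keeps its hydrogen and is a stereocentre no longer. C5 keeps its hydrogen, and C1 keeps its two hydrogens as the terminal methylene, so these two carbons form a vinyl group on N2. As drawn, the trimethylsilylmethyl group and the vinyl group lie trans across the double bond N2-C4. This reaction's class has a card, which rests on 46 reactions of our own computing; each is, as drawn, a four-electron ring opening of a 1-azetine, and has a path that joins its two ends; all of them are computed here along the path that forms the new carbon-nitrogen double bond in the (E) form, and start from a 1-azetine with a group at position 4, the saturated carbon on nitrogen. At ωB97M-V/def2-TZVP//B3LYP-D3(BJ)/def2-SVP in the gas phase, all energies are electronic; a barrier counts from the minimum at the reactant end of the path. From 26.7 kcal/mol to 34.4 kcal/mol run the middle eight tenths of the card's barriers; the median of all is 30.6 kcal/mol. How far such an estimate carries, the members show: left out in turn and given the median of the others, they are missed by 2.3 kcal/mol on the mean; for 59% of them the estimate lies within two kcal/mol. For this reaction the estimate, the median of the other members, is 30.6 kcal/mol. The barrier from the calculation itself is 30.6 kcal/mol. Against the card's middle eight tenths this barrier lies inside the span. The estimate came out exactly right, to the tenth; the card's mean error is 2.3 kcal/mol. At the saddle point, C1-C4 measures 2.06 Å to 2.11 Å in eight of ten of the card's reactions, 2.09 Å by the card's estimate and 2.10 Å in the calculation. As judged by how far its bonds have changed, the saddle point is central.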